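The reactant `C/[CH:9]=[CH:6]/[CH-:4][N+:8]#[C:1]c1ccccc1F` has a methyl group and one hydrogen on C9. C1 bears a fluorophenyl group, with the fluorine on the ring carbon next to the point of attachment. C6 and C4 carry one hydrogen each and no other group. C4 bears the formal negative charge and N8, which stands between C4 and C1, the formal positive charge.

The product is `C[C@@H:9]1[CH:6]=[CH:4][N:8]=[C:1]1c1ccccc1F`. Its new ring is five-membered, and the methyl group and the fluorophenyl group sit on neighbouring ring atoms.

The step drawn here, read from left to right, is a 1,5-electrocyclisation of a C-vinyl nitrile ylide.

What has to change on the way? One bond forms, C1-C9. C4-C6 rises to a double bond, C6-C9 drops to a single bond, and C1-N8 drops from a triple to a double bond. How close are the two joining carbons at the saddle point, and how much of the new bond exists there?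

Bond orders are Wiberg bond orders in the IAO basis and charges are IAO charges, at B3LYP-D3(BJ)/def2-SVP. The optimised saddle point has a C1-C9 distance of 2.46 Å at the transition state. The closed ring has a C1-C9 distance of 1.52 Å at the product end of the path.

How much bond is present at that separation? The structure shows a C1-C9 bond order of 0.29 at the transition state, and C1-C9 stands at 23% of its change in bond order.

And the bonds along the chain from C9 to N8? The same structure has a C4-C6 bond order of 1.32, a C6-C9 bond order of 1.57 and a C4-N8 bond order of 1.43. This is an early transition state, and the path has a single stage.

Does charge build up on either joining carbon on the way there? The calculation places a charge of -0.06 e on C1 at the reactant end of the path and a charge of 0.01 e on C1 at the transition state. The other joining carbon shows a charge of -0.13 e on C9 at the reactant end of the path and a charge of -0.13 e on C9 at the transition state.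

How high is the climb to this point? The setting, unless another is named: electronic energy with zero-point energy, ωB97M-V/def2-TZVP//B3LYP-D3(BJ)/def2-SVP, the gas phase, with a barrier measured from the reactant at its lowest located minimum. The ring closure then needs a 9.5 kcal/mol barrier in electronic energy with zero-point energy above the reactant at its lowest located minimum at ωB97M-V/def2-TZVP//B3LYP-D3(BJ)/def2-SVP in the gas phase.

Does a continuum of acetonitrile alter that picture? Going from the gas phase to the SMD (solvation model based on density) continuum model of acetonitrile at B3LYP-D3(BJ)/def2-SVP, in electronic energy, moves the barrier, counted from the reactant at its lowest located minimum, by 0.1 kcal/mol: the two values count as about the same.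

Where does the step end? The ring closure comes out with a reaction energy that comes to -46.5 kcal/mol in electronic energy with zero-point energy between the reactant and the product, each at its lowest located minimum at ωB97M-V/def2-TZVP//B3LYP-D3(BJ)/def2-SVP in the gas phase.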